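The bonds to be made in `C=C[C:6](C(=O)OC)=[N+:8]=[N-:3].c1coc([C:7]#[CH:2])n1>>C=C[C@@:6]1(C(=O)OC)[N:8]=[N:3][CH:2]=[C:7]1c1ncco1` are C6-C7 and N3-C2. C6 is the diazo carbon of `C=C[C:6](=[N+:8]=[N-:3])C(=O)OC` and also carries a vinyl group and the methyl ester group. C7 is the alkyne carbon of `[CH:2]#[C:7]c1ncco1` that bears the oxazole ring, and C2 is the alkyne carbon that bears the hydrogen. C6-N8 drops to a single bond, and C7-C2 drops to a double bond. In `C=C[C@@:6]1(C(=O)OC)[N:8]=[N:3][CH:2]=[C:7]1c1ncco1`, the atoms C6, N8, N3, C2 and C7 stand in a five-membered ring. As drawn, from left to right, this step is a 1,3-dipolar cycloaddition of a diazo compound to an alkyne.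

The saddle point and the minima on both sides were optimised at B3LYP-D3(BJ)/def2-SVP, and every other level named below is a single point on those geometries. At the saddle point the reacting atoms form a ring of five atoms. The carbonyl group on C6 is s-trans: its oxygen lies on the side of its bond to C6 away from the double bond C6-N8. How high is the barrier at the geometry's own level? What does each single point give for this saddle point, and how far does each number stand from that of the geometry's own level? What reaction energy belongs to each level?

The level is B3LYP-D3(BJ)/def2-SVP in the gas phase, the energies are given in electronic energy and a barrier is counted from the separated molecules, unless something else is named. For this saddle point the calculation finds a barrier that comes to 13.1 kcal/mol in electronic energy above the separated molecules at B3LYP-D3(BJ)/def2-SVP in the gas phase. The single points begin with a barrier that comes to 11.8 kcal/mol in electronic energy above the separated molecules at B3LYP-D3(BJ)/6-31G(d)//B3LYP-D3(BJ)/def2-SVP in the gas phase. The next one brings a barrier that comes to 17.5 kcal/mol in electronic energy above the separated molecules at B3LYP-D3(BJ)/def2-TZVP//B3LYP-D3(BJ)/def2-SVP in the gas phase. Another single point on the same geometries yields a barrier that comes to 21.2 kcal/mol in electronic energy above the separated molecules at M06-2X/def2-TZVP//B3LYP-D3(BJ)/def2-SVP in the gas phase. The series of barriers closes with a barrier that comes to 21.7 kcal/mol in electronic energy above the separated molecules at ωB97X-D/def2-TZVP//B3LYP-D3(BJ)/def2-SVP in the gas phase.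

Now the reaction energies, level by level in the same order. The step from the two molecules to the ring comes with a -44.5 kcal/mol reaction energy in electronic energy between the separate, relaxed molecules of the two sides at B3LYP-D3(BJ)/def2-SVP in the gas phase. The single points then bring a -48.0 kcal/mol reaction energy in electronic energy between the separate, relaxed molecules of the two sides at B3LYP-D3(BJ)/6-31G(d)//B3LYP-D3(BJ)/def2-SVP in the gas phase and a -38.6 kcal/mol reaction energy in electronic energy between the separate, relaxed molecules of the two sides at B3LYP-D3(BJ)/def2-TZVP//B3LYP-D3(BJ)/def2-SVP in the gas phase. The series closes with a -41.3 kcal/mol reaction energy in electronic energy between the separate, relaxed molecules of the two sides at M06-2X/def2-TZVP//B3LYP-D3(BJ)/def2-SVP in the gas phase and a -44.5 kcal/mol reaction energy in electronic energy between the separate, relaxed molecules of the two sides at ωB97X-D/def2-TZVP//B3LYP-D3(BJ)/def2-SVP in the gas phase.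

The remaining question is the shift of each barrier against the geometry's own level. For the first single point, from B3LYP-D3(BJ)/def2-SVP to B3LYP-D3(BJ)/6-31G(d)//B3LYP-D3(BJ)/def2-SVP the barrier, counted from the separated molecules, falls by 1.3 kcal/mol; both barriers are in electronic energy in the gas phase. For the second, from B3LYP-D3(BJ)/def2-SVP to B3LYP-D3(BJ)/def2-TZVP//B3LYP-D3(BJ)/def2-SVP the barrier, counted from the separated molecules, rises by 4.4 kcal/mol; both barriers are in electronic energy in the gas phase. For the third, from B3LYP-D3(BJ)/def2-SVP to M06-2X/def2-TZVP//B3LYP-D3(BJ)/def2-SVP the barrier, counted from the separated molecules, rises by 8.1 kcal/mol; both barriers are in electronic energy in the gas phase. For the fourth, from B3LYP-D3(BJ)/def2-SVP to ωB97X-D/def2-TZVP//B3LYP-D3(BJ)/def2-SVP the barrier, counted from the separated molecules, rises by 8.6 kcal/mol; both barriers are in electronic energy in the gas phase.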